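Notes to self on the methane loss from `C[C@H]1O[C@H]2C[C@]21C`. What the forecaster could see: the drawn structures, the list of bonds that change, and what was asked. What it could not see: any number from the calculation.

The drawn reaction is `C[C@@]12C[C@@H]1[O:9][C@@H:4]2[CH3:2]>>C[C@@]12C[C@@H]1[O+:9]=[C-:4]2.[CH4:2]`. C4 carries the methyl carbon C2, the hydrogen H4 and the ring oxygen O9. H4 goes over to C2, so C2-H4 forms, C4-H4 breaks and C2-C4 breaks. Methane, `[CH4:2]`, leaves, and `C[C@]12[C-:4]=[O+:9][C@H]1C2` stays with both small rings as drawn in the reactant. C2, C4 and H4 make up a three-membered ring of reacting atoms, and C4-O9 lies outside it.

Now the reasoning from the structures alone. The forecaster reasoned that two strong bonds are given up for one new bond to hydrogen plus a divalent carbon that oxygen supports only in part. It thought that the fused rings stay intact, so that nothing would be released there to help. A very costly step was therefore expected. The forecaster argued that the cost of the products would push the saddle point toward the product side. It expected C4-H4 to be clearly stretched at that point. It also expected C2-H4 to be the longer of the two bonds to hydrogen, since H4 should still sit closer to its origin than to its destination.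

On to the optimised structures, geometry before energy. The starting point has C4-H4 at 1.11 Å at the reactant end of the path and C2-C4 at 1.51 Å. At the saddle point the new bond to the methyl carbon shows up as C2-H4 at 1.47 Å at the transition state. The forecast of 1.45 Å for C2-H4 is 0.02 Å shorter than the calculated value and counts as a hit. The old bond of the same hydrogen comes out as C4-H4 at 1.19 Å. For this length, the forecast of 1.35 Å for C4-H4 is 0.16 Å longer than the calculated value. The carbon-carbon distance completes the triangle, with C2-C4 at 2.30 Å. The saddle point has a single imaginary frequency of 1085i cm-1, and of the stretching of the three forming and breaking bonds in the imaginary mode, C2-H4 makes up 81%.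

Next question: how far have the bonds come? A convention for later reading: by bond order is meant the Wiberg bond order in the IAO basis, by charge the IAO charge, at B3LYP-D3(BJ)/def2-SVP. In the calculation C2-H4 has covered 28% of the way to its product bond order at the transition state, and C4-H4 has covered 29% of the way to its product bond order. For the carbon-carbon bond, C2-C4 has covered 43% of the way to its product bond order. Worth noting too that C2-C4 is further along than C2-H4 at the transition state. The bond to oxygen shows a C4-O9 bond order of 1.10 at the transition state. Over the triangle as a whole, the three forming and breaking bonds have made 33% of their change in bond order on average. As to where the saddle point sits, the blind forecast that the transition state would be late does not hold: the saddle point is early.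

Charges, reactant beside saddle point for the same atom: the methyl carbon has -0.39 e on C2 at the reactant end of the path and then -0.51 e on C2 at the transition state.

Finally the energies. The convention for these notes: the level is ωB97M-V/def2-TZVP//B3LYP-D3(BJ)/def2-SVP in the gas phase and the energies are given in electronic energy, unless something else is named; a barrier is counted from the minimum at the reactant end of the path. The two ends of the path are separated by a reaction energy in electronic energy between the minima at the two ends of the path at ωB97M-V/def2-TZVP//B3LYP-D3(BJ)/def2-SVP in the gas phase that comes to 63.0 kcal/mol. A check with another functional yields a 92.2 kcal/mol barrier in electronic energy above the minimum at the reactant end of the path at M06-2X/def2-TZVP//B3LYP-D3(BJ)/def2-SVP in the gas phase. The height I want to remember for this step is a 91.8 kcal/mol barrier in electronic energy above the minimum at the reactant end of the path at ωB97M-V/def2-TZVP//B3LYP-D3(BJ)/def2-SVP in the gas phase. Set against that, the blind forecast of 82.0 kcal/mol for the barrier in electronic energy above the minimum at the reactant end of the path at ωB97M-V/def2-TZVP//B3LYP-D3(BJ)/def2-SVP in the gas phase lies 9.8 kcal/mol under the calculated value.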